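Which bonds have to be broken and rebuilt in `CC(C)[C@@:3]1(C)[C:2](C)=[CH:6][C:7]1=O>>CC(C)/[C:3](C)=[C:2](/C)[CH:6]=[C:7]=O`, and what barrier do two kinds of calculation give this step?

As drawn, from left to right, this step is an electrocyclic ring opening of a cyclobutenone to a vinylketene.

C7-C3 breaks. This is the ring bond between the carbonyl carbon C7 and the quaternary carbon C3, and it is the one bond lost outright. C7-C6 rises to a double bond, C2-C3 rises to a double bond, and C6-C2 drops to a single bond. These three changes all fall on pairs of atoms that are already bonded in the reactant, and no pair of unbonded atoms becomes bonded.

The reactant is a four-membered ring made up of C2, C6, C7 and C3, drawn with a double bond between C2 and C6. C2 carries a methyl group and C6 carries one hydrogen. C7 carries the carbonyl oxygen and has no other substituent outside the ring. C3 carries a methyl group and an isopropyl group beside its ring bonds to C2 and C7. These four different neighbours make C3 a stereocentre, and it is drawn with a defined configuration.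

The product is an open chain with no ring and no stereocentre. Its new features are a tetrasubstituted alkene at C2-C3 and a ketene end, where C7 now bears the oxygen and C6 through two double bonds. The alkene is drawn with a fixed geometry: the methyl groups on C2 and C3 stand on one side, and the isopropyl group stands on the side of C6.

On geometries from B3LYP-D3(BJ)/def2-SVP throughout: electronic energies in the gas phase, with barriers from the reactant at its lowest located minimum.

From M06-2X/def2-TZVP to ωB97M-V/def2-TZVP this step's barrier goes from 32.5 kcal/mol to 33.3 kcal/mol: by +0.8 kcal/mol.

The 578 steps of its class computed alike show +0.8 kcal/mol in the median for that change, eight of ten between +0.4 kcal/mol and +1.2 kcal/mol: this step lies inside that span.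

Add the class's median to a barrier at M06-2X/def2-TZVP: in eight of ten or more of these steps the sum lay within 0.4 kcal/mol of the barrier at ωB97M-V/def2-TZVP; on a next step of the class allow for as much.

For this step the sum is 33.3 kcal/mol and the barrier at ωB97M-V/def2-TZVP 33.3 kcal/mol: 0.0 kcal/mol apart, within the allowance.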